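`Br[C:9]([CH:3]=[CH2:2])=[CH2:7].CC[CH:8]=[O:1]`

Take the two drawings. In both you have the same diene, `[CH2:2]=[CH:3][C:9](=[CH2:7])Br`, with bromine on C9, and an aldehyde whose carbonyl is C8 and O1. What sits on C8? In one member it is an ethyl group, from `CC[CH:8]=[O:1]`; in the other it is a cyclopropyl ring, from `[O:1]=[CH:8]C1CC1`. Where does that put the change? Right on an atom that gains a bond. C7-C8 forms and C2-O1 closes a ring. C9-C3 rises to a double bond, and C7-C9, C3-C2 and C8-O1 each drop to a single bond. The products are `CC[C@H]1CC(Br)=CCO1` and `BrC1=CCO[C@@H](C2CC2)C1`.

What did a forecaster expect from the structures alone? The forecaster reasoned that an ethyl group would lose nothing as C8 turned tetrahedral. The forecaster argued that a cyclopropyl ring would overlap with the carbonyl pi system and stabilise the planar aldehyde. It reasoned that this conjugation would be largely forfeited as C8 turned tetrahedral. The cyclopropyl aldehyde should then begin more stabilised and should need more energy to reach a transition state much like the ethyl one. It also judged that the branching of the ring at C8 would add a small extra cost. The forecaster expected the ethyl member to have the lower barrier and put a figure on the gap.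

What follows is electronic energy at ωB97M-V/def2-TZVP on geometries from B3LYP-D3(BJ)/def2-SVP in the gas phase wherever nothing else is named, with each barrier counted from the separated molecules. On the order of the two barriers, the blind forecast that the ethyl member would have the lower barrier holds: the barrier in electronic energy above the separated molecules at ωB97M-V/def2-TZVP//B3LYP-D3(BJ)/def2-SVP in the gas phase for the cyclopropyl member, 28.7 kcal/mol, is higher than that for the ethyl member, 27.1 kcal/mol. For the gap itself, the barrier in electronic energy above the separated molecules at ωB97M-V/def2-TZVP//B3LYP-D3(BJ)/def2-SVP in the gas phase of the ethyl member lies 1.6 kcal/mol below that of the cyclopropyl member. The blind forecast of 1.3 kcal/mol for the gap by which the ethyl member would lie below the other, both barriers taken in electronic energy above the separated molecules at ωB97M-V/def2-TZVP//B3LYP-D3(BJ)/def2-SVP in the gas phase, came out 0.3 kcal/mol too small, which counts as a hit.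

Now go to the transition states, both exo, where the reacting atoms form a ring of six atoms. The group stands on C8. The bond to ask about next is C7-C8, with C2-O1 at the other end of the ring. What does the ethyl member show? It has lengths of 2.07 Å for C7-C8 and 2.03 Å for C2-O1 at the transition state of the ethyl member. The cyclopropyl member has lengths of 2.07 Å for C7-C8 and 2.00 Å for C2-O1 at the transition state of the cyclopropyl member.

How far have the bonds come, and how evenly? Bond orders are Wiberg bond orders in the IAO basis, at B3LYP-D3(BJ)/def2-SVP. The two members are about the same in the C7-C8 distance, the mean share of their change in bond order that the two forming bonds have made and the synchronicity, all at the transition state. And where does each saddle point sit along its path? The transition state is central in both members.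

Where does the step end? At the products, the reaction energy in electronic energy between the separate, relaxed molecules of the two sides at ωB97M-V/def2-TZVP//B3LYP-D3(BJ)/def2-SVP in the gas phase for the ethyl member, -28.3 kcal/mol, is lower than that for the cyclopropyl member, -25.8 kcal/mol.

One last look, at the level used for the geometries. The barrier in electronic energy above the separated molecules at B3LYP-D3(BJ)/def2-SVP in the gas phase for the ethyl member, 22.2 kcal/mol, is lower than that for the cyclopropyl member, 23.9 kcal/mol.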